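How much of the one new bond is there when this molecule passes its transition state? Start from the drawing, which is all you have at this stage: `C/[N:5]=[CH:8]/[N-:2][N+:6]#[C:1]c1ccc(C#N)cc1>>C[n:5]1[cH:8][n:2][n:6][c:1]1-c1ccc(C#N)cc1`. As drawn, from left to right, this step is a ring closure of an N-imidoyl nitrile imine to a 4H-1,2,4-triazole.

Walk along the left side atom by atom. C1 carries the benzene ring with its cyano group, and C1 is triple-bonded to N6, which bears the formal plus charge. N6 is joined to N2, which bears the formal minus charge. N2 is joined to C8, a carbon with one hydrogen, and C8 is double-bonded to N5, which carries the methyl group. So the two ends of the open chain are C1 and N5, each with its own substituent.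

What has to change? C1-N5 forms, and the drawing marks no bond as broken. The product has a five-membered ring. Write that ring with alternating single and double bonds, and the rest of the bookkeeping appears: N2-C8 rises to a double bond, C8-N5 drops to a single bond, and C1-N6 drops to a double bond. Do these changes run with the new bond, and how far has each one come at the top of the path?

Take the new bond, the natural place to begin. The optimised structure has C1-N5 measuring 2.46 Å at the transition state. Set that beside C1-N5 measuring 1.38 Å at the product end of the path.

Now for the electronic side of the same structure. Here, by bond order is meant the Wiberg bond order in the IAO basis, by charge the IAO charge, at B3LYP-D3(BJ)/def2-SVP. The calculation has C1-N5 with a bond order of 0.19 at the transition state, and C1-N5 has made 12% of its change in bond order. Along the chain you read N2-C8 with a bond order of 1.18, C1-N6 with a bond order of 2.18 and C8-N5 with a bond order of 1.75.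

What happens to the charges on the two atoms that meet? You start with C1 with a charge of 0.08 e at the reactant end of the path and N5 with a charge of -0.34 e. Then come C1 with a charge of 0.15 e at the transition state and N5 with a charge of -0.32 e.

Where does this structure lie between reactant and product? The transition state is early. Is there any intermediate stop on the way? The path has a single stage, and the saddle point has a single imaginary frequency of 190i cm-1.

How high is the climb to that point? Unless something else is named, barriers are counted from the reactant at its lowest located minimum and given in electronic energy, in the gas phase, at ωB97M-V/def2-TZVP//B3LYP-D3(BJ)/def2-SVP. The calculation gives a barrier that comes to 4.7 kcal/mol in electronic energy above the reactant at its lowest located minimum at ωB97M-V/def2-TZVP//B3LYP-D3(BJ)/def2-SVP in the gas phase.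

And where does the step end? At the ring, with a -61.4 kcal/mol reaction energy in electronic energy between the reactant and the product, each at its lowest located minimum at ωB97M-V/def2-TZVP//B3LYP-D3(BJ)/def2-SVP in the gas phase.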